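Let us put the molecule on the board, `C1CCN([C:8]([CH2:2][CH2:1][CH:9]=[CH2:3])=[CH2:6])C1`, and see what sits where. We have a chain of six carbons, C6, C8, C2, C1, C9, C3, with a double bond at each end of it. C8 carries the nitrogen of a saturated five-membered ring; C6 is a bare methylene end, and so is C3. C2 and C1 are the two methylene groups in the middle of the chain, and C9 bears a single hydrogen. Nothing else is attached to the reacting atoms.

Now the bond changes. C3-C6 forms and C1-C2 breaks. C8-C6 drops to a single bond and C3-C9 drops to a single bond, while C2-C8 rises to a double bond and C9-C1 rises to a double bond. Drawn out, the product is `C1CCN([C:8](=[CH2:2])[CH2:6][CH2:3][CH:9]=[CH2:1])C1`, the same compound as the reactant with its atoms relabelled, and the nitrogen is still on C8. At the saddle point the reacting atoms form a ring of six atoms, a chair.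

What would one say from the drawing alone? The forecaster reasoned that the two ends of the path are the same molecule, so nothing should pull the saddle point toward either end. It expected a central transition state. The forecaster argued that the amino group stays on a carbon that gains and gives up no sigma bond, so the making and the breaking should go in step. It also expected a smooth run in one stage, with no intermediate on either side. On the height, the forecaster thought that the nitrogen lone pair would stabilise the saddle point more than the starting enamine, so the barrier should lie below that of the unsubstituted diene.

Now we walk the path, and two conventions come with us. For the energies, the level is B3LYP-D3(BJ)/def2-SVP in the gas phase and the energies are given in electronic energy, unless something else is named; a barrier is counted from the minimum at the reactant end of the path. For the bonds, bond orders are Wiberg bond orders in the IAO basis and charges are IAO charges.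

We stop on the way up and look at the two ends C3 and C6, and at the sigma bond in the middle of the chain: 25% into the stretch of the path in which the bonds change, the electronic energy at B3LYP-D3(BJ)/def2-SVP in the gas phase stands at 22.4 kcal/mol above the minimum at the reactant end of the path; C3-C6 is 2.18 Å long (bond order 0.24), C1-C2 is 1.64 Å long (0.89). Where along this stretch does each bond pass its midpoint? In the calculation C3-C6 is half changed at 40% of the stretch of the path in which the bonds change, and C1-C2 is half changed at 60% of that stretch. On the sequence, the blind forecast that the two bonds would change together along the path does not hold: along the path C1-C2 lags behind C3-C6.

Next we want the top itself. Here the transition state comes at 50% of the stretch of the path in which the bonds change. The blind forecast that the transition state would be central holds: judged by how far the bond changes have come, the transition state is central.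

How high is that top? The climb comes out as a 31.1 kcal/mol barrier in electronic energy above the minimum at the reactant end of the path at B3LYP-D3(BJ)/def2-SVP in the gas phase. On the same geometries the second method yields a 36.5 kcal/mol barrier in electronic energy above the minimum at the reactant end of the path at ωB97M-V/def2-TZVP//B3LYP-D3(BJ)/def2-SVP in the gas phase. As to the height, the blind forecast of 27.0 kcal/mol for the barrier in electronic energy above the minimum at the reactant end of the path at B3LYP-D3(BJ)/def2-SVP in the gas phase came out 4.1 kcal/mol too low.

Over the top, we keep our eyes on the same two pairs of atoms and go almost to the end of the stretch: 97% into the stretch of the path in which the bonds change, the electronic energy at B3LYP-D3(BJ)/def2-SVP in the gas phase stands at 11.3 kcal/mol above the minimum at the reactant end of the path; C3-C6 is 1.58 Å long (bond order 0.94), C1-C2 is 2.55 Å long (0.07). That leaves the profile as a whole: the blind forecast that the path would run in one stage holds: the path runs in one stage.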